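Which bonds change in `CCC=[C:5]=[O:1].C[C:3](F)=[C:7]=O>>CC/C=[C:5]1/[O:1][C:7](=O)[C@:3]1(C)F`, and what barrier does the step carry?

C3-C5 forms and C7-O1 forms, C3-C7 drops to a single bond and C5-O1 drops to a single bond, and no bond breaks. The structures show where these four bonds lie. In `CCC=[C:5]=[O:1]` an ethyl group stands on a carbon with one hydrogen, that carbon is double-bonded to C5, and C5 is double-bonded to O1. In `C[C:3](F)=[C:7]=O` C3 bears a methyl group and a fluorine atom, C3 is double-bonded to C7, and C7 is double-bonded to an oxygen with no label. Each reactant is thus a ketene, with two double bonds in a row meeting at a central carbon, C5 in the one and C7 in the other. Neither reactant has a ring, and no atom in the drawn structures carries a formal charge.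

The product `CC/C=[C:5]1/[O:1][C:7](=O)[C@:3]1(C)F` has a four-membered ring. Going round it, one meets C5, O1, C7 and C3, and then C5 again. O1 now links C5 to C7, and C3 links the same two carbons by the other route. C7 keeps its unlabelled oxygen as a carbonyl group. C5 keeps its double bond to the carbon that bears the ethyl group, and this double bond now stands outside the ring. C3 keeps its methyl group and its fluorine atom, has C5 and C7 as its other two neighbours, and is drawn as a stereocentre.

The height of the climb to these new bonds is a question for the calculation.

Each number in a solvent rests on single points at the gas-phase geometries, in electronic energy at B3LYP-D3(BJ)/def2-SVP, and is set against the gas phase; the barrier is counted from the complex of the two partners; up to 0.5 kcal/mol counts as about the same.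

For this step the calculation gives a barrier of 20.7 kcal/mol in the gas phase.

For acetonitrile, the conductor-like model lowers the barrier by 1.3 kcal/mol; SMD lowers it by 1.6 kcal/mol.

For toluene, the conductor-like model lowers the barrier by 0.7 kcal/mol; SMD lowers it by 1.0 kcal/mol.

Of the two solvents in the conductor-like model, acetonitrile gives the lower barrier, by 0.6 kcal/mol.

The charges are IAO charges.

The labelled atoms are the methyl- and fluorine-bearing carbon C3, the central ketene carbons C5 and C7, and the oxygen O1; at them C3-C5 forms, C7-O1 forms, C3-C7 drops to a single bond and C5-O1 drops to a single bond.

At the transition state the labelled atoms bear 0.21 e more charge, signs aside, than at the reactant end of the path.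

Of every 100 steps computed alike whose labelled atoms bear over 0.10 e more charge, signs aside, at the transition state, acetonitrile in the conductor-like model lowers the barrier in 64, leaves it about the same in 20 and raises it in 16: this step is one of the 64 with the lower barrier; in SMD acetonitrile lowers this step's barrier.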